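`N#CC[CH:8]=[CH2:4].Fc1cc(F)cc([C:10](=[O:7])[O:9][OH:2])c1>>N#CC[C@H:8]1[CH2:4][O:2]1.Fc1cc(F)cc([C:10]([OH:7])=[O:9])c1`

`N#CC[CH:8]=[CH2:4].Clc1ccc([C:10](=[O:7])[O:9][OH:2])cc1>>N#CC[C@H:8]1[CH2:4][O:2]1.Clc1ccc([C:10]([OH:7])=[O:9])cc1`

Each of the two reactions drawn here, read from left to right, is an epoxidation of an alkene by a peracid (the Prilezhaev reaction).

The single change between the two structures lies on the aromatic ring of the peracid: the 3,5-difluorophenyl member has a fluorine atom at each of the two meta positions of that ring, and the 4-chlorophenyl member has one chlorine atom at its para position, with the positions counted from the ring carbon bonded to C10. The alkene is the same molecule in both members, a terminal carbon-carbon double bond between the methylene carbon C4 and the carbon C8, with a methylene group on C8 that ends in a cyano group. In the peracid, C10 carries the aromatic ring, a double bond to O7 and a single bond to O9; O9 is bonded to O2, and O2 carries H2. In both reactions the O2-O9 bond breaks and the O2-H2 bond breaks, C4-O2 and C8-O2 form, and H2-O7 forms. C4-C8 drops to a single bond, C10-O7 drops to a single bond, and O9-C10 rises to a double bond. The changed group sits directly on C10, an atom that keeps its three neighbours while its bonds to O7 and O9 change order; the halogen atoms stand on the ring, away from the reacting atoms. One product is the epoxide, a three-membered ring of two carbons and one oxygen with a cyanomethyl substituent, identical in both members. The other is the carboxylic acid that carries the aromatic ring of the peracid unchanged.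

The energies in both media rest on the geometries optimised in the gas phase; either member's barrier starts from the separated molecules; a gap is called only where it is larger than 1.0 kcal/mol; electronic energy and the level B3LYP-D3(BJ)/def2-SVP hold for every barrier here. In the gas phase one finds a barrier of 13.9 kcal/mol for the 3,5-difluorophenyl member and of 14.9 kcal/mol for the 4-chlorophenyl member, a gap of 1.0 kcal/mol: too close to call. The 3,5-difluorophenyl member's barrier stands at 12.8 kcal/mol and the 4-chlorophenyl member's at 14.0 kcal/mol in a conductor-like polarizable continuum model of toluene; the 3,5-difluorophenyl member's is the lower by 1.2 kcal/mol. Set against the gas phase, the conductor-like model of toluene moves the 3,5-difluorophenyl member's barrier by -1.1 kcal/mol and the 4-chlorophenyl member's by -0.9 kcal/mol; the gap between the two, counted as the 4-chlorophenyl member's barrier less the 3,5-difluorophenyl member's, changes from +1.0 kcal/mol to +1.2 kcal/mol, by 0.2 kcal/mol. Over 549 counted pairs, made of 402 reactions of this class, 0.8 kcal/mol is the median size of a barrier's move and 0.3 kcal/mol that of a gap's; eight of ten gaps move by 0.7 kcal/mol or less; among the 388 pairs with a called gap in the gas phase the order is the same in the conductor-like model of toluene for 357, the other way round for none and too close to call for 31; this pair is one of those counted. Turning to a further pair of the class, the gap in the gas phase carries over to the conductor-like model of toluene as it is, within 0.7 kcal/mol in eight cases of ten; against a gap's 0.3 kcal/mol, a barrier's own median move is 0.8 kcal/mol: twice as much or more; these numbers are on the change of medium alone, not on how true the continuum model is. Here the gap moves by 0.2 kcal/mol and so lies within the 0.7 kcal/mol that eight of ten keep; too close to call in the gas phase, the pair's order is called in the conductor-like model of toluene: the 3,5-difluorophenyl member has the lower barrier.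

How often such an estimate holds was counted on some computed cases of the class; for further cases it may hold less often.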